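Which bonds have to be made and which broken to turn the two molecules in `C[C:9]#[N+:3][CH2-:7].C[C:4]#[C:6]c1cccc(C#N)c1>>C[C:9]1=[N:3][CH2:7][C:6](c2cccc(C#N)c2)=[C:4]1C` into one?

Two bonds have to be made, C9-C4 and C7-C6, and no pair of bonded atoms has to come apart.

The step drawn here, read from left to right, is a 1,3-dipolar cycloaddition of a nitrile ylide to an alkyne.

Start on the left side with the ylide, `C[C:9]#[N+:3][CH2-:7]`. Its atoms C9, N3 and C7 stand in a row. C9 carries a methyl group and is joined to N3 by a triple bond. N3 bears the formal positive charge, and C7 is a methylene end with the formal negative charge.

The partner is the alkyne `C[C:4]#[C:6]c1cccc(C#N)c1`, a neutral molecule. Its triple bond runs between C4 and C6. C4 carries a methyl group. C6 carries a benzene ring, and that ring has a cyano group meta to the point of attachment. Neither alkyne carbon bears a hydrogen.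

The right side is a single neutral molecule, `C[C:9]1=[N:3][CH2:7][C:6](c2cccc(C#N)c2)=[C:4]1C`. It contains a five-membered ring of four carbons and one nitrogen. The two new bonds close this ring. C4-C6 drops to a double bond. Between C9 and N3 the triple bond of the ylide appears as a double bond, and N3 has lost its formal charge, as C7 has. C7 is now a methylene group with bonds to N3 and C6.

Each reaction energy is taken between the separate, relaxed molecules of the two sides; both levels are run on one set of geometries, from B3LYP-D3(BJ)/def2-SVP; the comparison is of electronic energies in the gas phase.

For this step the calculation gives a reaction energy of -90.0 kcal/mol at M06-2X/def2-TZVP and of -95.2 kcal/mol at ωB97M-V/def2-TZVP; that is a shift of -5.2 kcal/mol.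

Over 296 counted steps of this class, the shift has its median at -4.8 kcal/mol; -5.7 kcal/mol to -4.2 kcal/mol holds eight of ten; among those counted, this step lies inside that span.

With a further step of this class in hand, the estimate of the reaction energy at ωB97M-V/def2-TZVP is the value at M06-2X/def2-TZVP less 4.8 kcal/mol, with a margin of 0.9 kcal/mol (how far the span above reaches from its median); such a margin covers the move from one level to the other and says nothing of the error left at the second.

Applied to this step, the rule turns -90.0 kcal/mol into -94.8 kcal/mol (less 4.8 kcal/mol); the calculation at ωB97M-V/def2-TZVP has -95.2 kcal/mol, 0.4 kcal/mol away, inside the margin.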